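`CC(C)(C)O[C@H:4]1[CH:9]=[CH:1][CH2:8]1>>CC(C)(C)O/[CH:4]=[CH:9]/[CH:1]=[CH2:8]`

`C[Si](C)(C)C[C@H:4]1[CH:9]=[CH:1][CH2:8]1>>C[Si](C)(C)C/[CH:4]=[CH:9]/[CH:1]=[CH2:8]`

As drawn, from left to right, either reaction is an electrocyclic ring opening of a cyclobutene.

One group is all that differs between the two structures: the tert-butoxy member carries a tert-butoxy group on C4, and the (trimethylsilyl)methyl member carries a (trimethylsilyl)methyl group on that same atom. Each molecule is a cyclobutene, its four-membered ring made up of C4, C9, C1 and C8, with C8 a ring methylene. In the tert-butoxy member an oxygen joins the group to the ring; in the (trimethylsilyl)methyl member a methylene carbon does, and that carbon bears a silicon with three methyl groups. In both reactions the ring bond C4-C8 breaks. C9-C1 drops to a single bond, and C4-C9 and C1-C8 each rise to a double bond. C4 is one end of the breaking bond, so the changed group stands directly on a reacting atom. The products are open-chain dienes, with the group on C4 at one end of the chain and a methylene, C8, at the other.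

One set of geometries, from B3LYP-D3(BJ)/def2-SVP, serves both kinds of energy, and the harmonic frequencies come from there too; which barrier is the lower is said only for gaps over 1.0 kcal/mol; the zero of both barriers is the reactant at its lowest located minimum; the numbers compared are barriers at B3LYP-D3(BJ)/def2-SVP in the gas phase; a free energy here means 298.15 K and an ideal gas at 1 atm for every molecule. The tert-butoxy member comes to a barrier of 23.4 kcal/mol in electronic energy, the (trimethylsilyl)methyl member to one of 30.3 kcal/mol, a gap of 6.9 kcal/mol with the tert-butoxy member as the lower. The barriers in free energy are 21.6 kcal/mol for the tert-butoxy member and 28.3 kcal/mol for the (trimethylsilyl)methyl member: the tert-butoxy member has the lower barrier, by 6.7 kcal/mol. With the change of the kind of energy the tert-butoxy member's barrier moves by -1.8 kcal/mol and the (trimethylsilyl)methyl member's by -2.0 kcal/mol; taken as the (trimethylsilyl)methyl member's barrier less the tert-butoxy member's, the gap is +6.9 kcal/mol in electronic energy and +6.7 kcal/mol in free energy, a move of 0.2 kcal/mol. Over 177 counted pairs, made of 120 reactions of this class, the same change of the kind of energy moves a barrier by 1.7 kcal/mol in the median and a pair's gap by 0.4 kcal/mol, sizes without sign; eight of ten gaps move by 0.7 kcal/mol or less; of the 110 pairs whose gap is called in electronic energy, the order in free energy is the same in 100, the reverse in none and too close to call in 10; the count takes in this pair too. For a further pair of this class, what the gap is in electronic energy serves as the estimate in free energy, and eight of ten stay within 0.7 kcal/mol of that; a barrier by itself moves by 1.7 kcal/mol in the median, at least twice as far as a gap (0.4 kcal/mol); these numbers are on the change of the kind of energy alone, not on how true the harmonic treatment is. This pair's gap moves by 0.2 kcal/mol, within the allowance of 0.7 kcal/mol; and the order stands: the lower barrier is the tert-butoxy member's in electronic energy and in free energy.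

How often such an estimate holds was counted on some computed cases of the class; for further cases it may hold less often.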